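Start with what hangs on the atoms that react. In the amine borane `c1ccc([NH2+:5][BH3-:9])cc1`, N5 carries a phenyl ring, the boron B9 and two hydrogens, of which H5 is the one that moves. B9 carries three hydrogens, of which H9 is the one that moves, and its only other neighbour is N5. As drawn, N5 bears a formal plus charge and B9 a formal minus charge. The partner is acetaldehyde, `C[CH:8]=[O:6]`. Its carbonyl carbon C8 carries a methyl group and one hydrogen, and O6 is bound to C8 alone, by a double bond. So the groups at the reacting atoms are few: a phenyl ring on N5, a methyl group on C8, and hydrogens on the rest.

The whole change, as drawn, is `c1ccc([NH2+:5][BH3-:9])cc1.C[CH:8]=[O:6]>>c1ccc([NH:5][BH2:9])cc1.C[CH2:8][OH:6]`.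

As drawn, from left to right, this step is a transfer of two hydrogens from an amine borane to a carbonyl group.

Now follow the two named hydrogens. H5 leaves N5 and goes to O6, so H5-N5 breaks and H5-O6 forms. H9 leaves B9 and goes to C8, so B9-H9 breaks and H9-C8 forms. That makes two bonds that form and two that break, all in the same step as drawn. The hydrogen from nitrogen ends up on oxygen, and the hydrogen from boron ends up on carbon. Each atom of the carbonyl group thus receives one hydrogen, and C8-O6 drops to a single bond.

The carbonyl compound has then become the alcohol, ethanol, `C[CH2:8][OH:6]`. In it, C8 carries the methyl group, the hydrogen it already had, and the former H9, while O6 carries the former H5. The other product is `c1ccc([NH:5][BH2:9])cc1`. The phenyl ring and one hydrogen stay on N5, two hydrogens stay on B9, and N5 and B9 remain joined. The formal charges on these two atoms are gone from the drawing. The phenyl ring and the methyl group come through the step as they went in, each still attached to the atom that carried it at the start.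

At B3LYP-D3(BJ)/def2-SVP in the gas phase: electronic energies, counted from the complex of the two partners; a bond's progress is the share made of its change in Wiberg bond order between the path's two ends.

This step's barrier is 11.1 kcal/mol and its reaction energy -17.4 kcal/mol.

The saddle point in numbers: H5-O6 1.36 Å (bond order 0.30), H9-C8 1.40 Å (bond order 0.41), H5-N5 1.15 Å (bond order 0.59) and B9-H9 1.36 Å (bond order 0.53).

There the four forming and breaking bonds have come 37% of their way on the mean; in its class, 235 steps computed alike, the median is 38% and eight of ten lie between 34% and 40%: this step lies inside that span.

Halved at the median of their reaction energies, -17.5 kcal/mol, these steps show a median of 36% at the saddle points of the more downhill half and of 39% in the other half: in this class the bonds have come less far at the saddle points of the more downhill steps; this step is of the less downhill half.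

Three classes computed alike, in the order of their median reaction energies, each with that median and with the median of how far the bonds have come at its saddle points: 72 steps of the kind a 1,3-dipolar cycloaddition of a nitrile oxide to a thiocarbonyl group: -35.0 kcal/mol, 23%; this step's own class, 235 steps: -17.5 kcal/mol, 38%; 46 steps of the kind a five-centre loss of nitrous acid from a nitroalkane: +17.8 kcal/mol, 61%.

A next step of this step's class has 4 points to allow for around the class's median: eight of ten or more of its steps keep within that; less far the more downhill that next step is. At the more reliable ωB97M-V/def2-TZVP the median reaction energy for the 1,3-dipolar cycloaddition of a nitrile oxide to a thiocarbonyl group would be about -45 kcal/mol in place of -35.0 kcal/mol.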